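Which bonds change in the step `CC[C:9]([S:6][CH2:3][CH:1]=[CH2:8])=[CH2:2]>>CC[C:9](=[S:6])[CH2:2][CH2:8][CH:1]=[CH2:3]`, and how high is its barrier?

The ring of atoms in which the bonds change holds six atoms at the transition state, a chair: read round it, they are C2, C9, S6, C3, C1 and C8, in that order. The drawn reactant is an open chain with a sulfur atom, S6, in its middle. S6 bears two carbons. On one side stands C9, which carries an ethyl group and a double bond to the methylene end C2. On the other side stands an allyl group: C3 is its methylene next to the sulfur, C1 its inner carbon, and C8 the methylene end of its double bond. The reactant thus holds two carbon-carbon double bonds, and their ends C2 and C8 have no bond between them.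

The drawn product is a thioketone, again an open chain. C9 carries the sulfur, the ethyl group and C2, and the chain runs on from C2 through C8 and C1 to a methylene end, C3. Reading the two structures against each other gives every change. C2-C8 forms. S6-C3 breaks, so the sulfur atom stays attached to C9 alone. C9-S6 rises to a double bond, and C2-C9 drops to a single bond. C3-C1 rises to a double bond, and C1-C8 drops to a single bond, so the double bond of the allyl part now stands between C1 and C3. One bond forms, one breaks and four change their order, all in the same step. No hydrogen changes its atom, the ethyl group stays on C9, and neither structure bears a formal charge.

Each number in a solvent rests on single points at the gas-phase geometries, in electronic energy at B3LYP-D3(BJ)/def2-SVP, and is set against the gas phase; the barrier is counted from the minimum at the reactant end of the path; up to 0.5 kcal/mol counts as about the same. This step has a barrier of 19.3 kcal/mol in the gas phase. In the conductor-like model acetonitrile lowers the barrier by 0.6 kcal/mol and toluene lowers it by 0.2 kcal/mol: the second counts as about the same as in the gas phase. In SMD acetonitrile lowers the barrier by 1.1 kcal/mol and toluene lowers it by 0.9 kcal/mol. Between the conductor-like model and SMD the barrier differs most for toluene: by 0.7 kcal/mol, SMD's being the lower. Charges are IAO charges. The labelled atoms are C2, C9, S6, C3, C1 and C8 as drawn: C2-C8 forms, S6-C3 breaks, C9-S6 and C3-C1 rise to double bonds, and C2-C9 and C1-C8 drop to single bonds. At the transition state the labelled atoms bear 0.20 e less charge, signs aside, than at the reactant end of the path. Of every 100 of the 7,221 steps computed alike whose labelled atoms bear over 0.10 e less charge, signs aside, at the transition state, acetonitrile in the conductor-like model lowers the barrier in 31, leaves it about the same in 37 and raises it in 32: this step is one of the 31 with the lower barrier; in SMD acetonitrile lowers this step's barrier.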